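A: Look at what sits on the reacting atoms in `C[C:11]1=[CH:5][CH2:3][CH:8]=[C:6](Oc2ccccc2)[CH2:7]1>>C[c:11]1[cH:5][cH:3][cH:8][c:6](Oc2ccccc2)[cH:7]1.[H][H]`. C7 carries H7 and C3 carries H3, and each of these is a methylene carbon of the six-membered ring, set between two alkene carbons.

B: And the groups next to them?

A: C7 has C6 on one side and C11 on the other. C6 bears the phenoxy group through its oxygen, and C11 bears the methyl group. The neighbours of C3 are C5 and C8, and each of those carries one hydrogen.

B: How do the two methylene carbons stand to each other?

A: Across the ring. Two ring atoms lie between them on each side: C5 and C11 along one arc, C8 and C6 along the other.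

B: So what does the drawing ask of the bonds?

A: The step drawn here, read from left to right, is a loss of dihydrogen from a cyclohexa-1,4-diene to an arene. H3-H7 forms. H3-C3 and C7-H7 break. The methyl and phenoxy groups stay on C11 and C6 in the product ring.

B: Then the open matters are numbers. How high is the barrier of this step? Is that one number, or does it move with the level of theory? And what happens to it with a continuum around the molecule?

A: Take the convention to begin with: unless something else is named, an energy here is an electronic energy at ωB97M-V/def2-TZVP on geometries from B3LYP-D3(BJ)/def2-SVP in the gas phase, and a barrier is counted from the reactant at its lowest located minimum. The step has a barrier in electronic energy above the reactant at its lowest located minimum at ωB97M-V/def2-TZVP//B3LYP-D3(BJ)/def2-SVP in the gas phase that comes to 52.5 kcal/mol.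

B: Keep those geometries and change the level. What comes out?

A: With the saddle point and the minima on both sides kept as optimised at B3LYP-D3(BJ)/def2-SVP, the barrier in electronic energy above the reactant at its lowest located minimum in the gas phase comes to 48.3 kcal/mol at B3LYP-D3(BJ)/def2-SVP, 50.9 kcal/mol at B3LYP-D3(BJ)/6-31G(d), 48.5 kcal/mol at PBE0-D3(BJ)/def2-TZVP and 52.5 kcal/mol at ωB97M-V/def2-TZVP.

B: Put two of those against the level that produced the geometries.

A: In electronic energy in the gas phase, the change from B3LYP-D3(BJ)/def2-SVP to B3LYP-D3(BJ)/6-31G(d)//B3LYP-D3(BJ)/def2-SVP raises the barrier, counted from the reactant at its lowest located minimum, by 2.6 kcal/mol. For the other hybrid functional, in electronic energy in the gas phase, the change from B3LYP-D3(BJ)/def2-SVP to PBE0-D3(BJ)/def2-TZVP//B3LYP-D3(BJ)/def2-SVP moves the barrier, counted from the reactant at its lowest located minimum, by 0.2 kcal/mol, which counts as about the same.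

B: Now the continuum models, taken one solvent at a time.

A: Here is the polar nitrile solvent with both models: going from the gas phase to a conductor-like polarizable continuum model of acetonitrile at B3LYP-D3(BJ)/def2-SVP, in electronic energy, moves the barrier, counted from the reactant at its lowest located minimum, by 0.4 kcal/mol, which counts as about the same, and going from the gas phase to the SMD (solvation model based on density) continuum model of acetonitrile at B3LYP-D3(BJ)/def2-SVP, in electronic energy, moves the barrier, counted from the reactant at its lowest located minimum, by 0.1 kcal/mol, which counts as about the same. The aromatic solvent comes next, again with both models: going from the gas phase to a conductor-like polarizable continuum model of toluene at B3LYP-D3(BJ)/def2-SVP, in electronic energy, moves the barrier, counted from the reactant at its lowest located minimum, by 0.2 kcal/mol, which counts as about the same, and going from the gas phase to the SMD (solvation model based on density) continuum model of toluene at B3LYP-D3(BJ)/def2-SVP, in electronic energy, moves the barrier, counted from the reactant at its lowest located minimum, by 0.2 kcal/mol, which counts as about the same.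

B: And where does the step lead, once the arene and the dihydrogen stand apart?

A: The path ends with a -0.2 kcal/mol reaction energy in electronic energy between the minima at the two ends of the path at B3LYP-D3(BJ)/def2-SVP in the gas phase. The calculation also finds a 2.5 kcal/mol reaction energy in electronic energy between the minima at the two ends of the path at ωB97M-V/def2-TZVP//B3LYP-D3(BJ)/def2-SVP in the gas phase.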